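`COc1cccc(-c2ccc(-[c:3]3[n:6][s:7][c:8](=O)[o:1]3)o2)c1>>COc1cccc(-c2ccc([C:3]#[N+:6][S-:7])o2)c1.O=[C:8]=[O:1]`

`O=[c:8]1[o:1][c:3](-c2ccc(-c3cc(F)cc(F)c3)o2)[n:6][s:7]1>>O=[C:8]=[O:1].Fc1cc(F)cc(-c2ccc([C:3]#[N+:6][S-:7])o2)c1`

As drawn, from left to right, either reaction is a loss of carbon dioxide from a 1,3,4-oxathiazol-2-one to a nitrile sulfide.

The single change between the two structures lies on the outer benzene ring: the 3-methoxyphenyl member carries one methoxy group there, meta to the link to the furan, and the 3,5-difluorophenyl member carries two fluorine atoms, both meta to that link. Each molecule is a chain of rings: the substituted benzene ring is bonded to a carbon of a furan, and the furan carbon on the other side of the furan oxygen is bonded to the oxathiazolone ring. In this heterocycle, C3 is bonded to the furan and to N6, N6 to S7, S7 to C8, and C8 to O1, and O1 closes the ring at C3; C8 also bears an exocyclic carbonyl oxygen. In both reactions, C3-O1 and S7-C8 break, and no new bond forms between separate atoms. C3-N6 rises to a triple bond, and C8-O1 rises to a double bond. The changed group stands on no reacting atom and on no neighbour of one: the benzene ring and the furan lie between it and C3. The products of each reaction are carbon dioxide, made up of C8, O1 and the carbonyl oxygen, and a nitrile sulfide, in which the furan is bonded to C3, N6 has a formal positive charge and the terminal S7 a formal negative charge.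

No lower barrier is named where the two lie within 1.0 kcal/mol; either member's barrier starts from the reactant at its lowest located minimum; the kind of energy and the level stay the same throughout: electronic energy, at B3LYP-D3(BJ)/def2-SVP; each structure is the one optimised in the gas phase, with the solvent model added by a single-point calculation.

In the gas phase, the 3-methoxyphenyl member has a barrier of 34.9 kcal/mol and the 3,5-difluorophenyl member one of 35.4 kcal/mol; with 0.5 kcal/mol between the two, the barriers are too close to call.

In a conductor-like polarizable continuum model of acetonitrile one finds a barrier of 34.0 kcal/mol for the 3-methoxyphenyl member and of 35.4 kcal/mol for the 3,5-difluorophenyl member; between the two lies a gap of 1.4 kcal/mol, the 3-methoxyphenyl member being the lower.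

The 3-methoxyphenyl member's barrier moves by -0.9 kcal/mol from the gas phase to the conductor-like model of acetonitrile, the 3,5-difluorophenyl member's by 0.0 kcal/mol; the gap between the two, counted as the 3,5-difluorophenyl member's barrier less the 3-methoxyphenyl member's, changes from +0.5 kcal/mol to +1.4 kcal/mol, by 0.9 kcal/mol.

Over 189 counted pairs, made of 157 reactions of this class, 1.1 kcal/mol is the median size of a barrier's move and 0.5 kcal/mol that of a gap's; eight of ten gaps move by 1.3 kcal/mol or less; among the 73 pairs with a called gap in the gas phase the order is the same in the conductor-like model of acetonitrile for 51, the other way round for none and too close to call for 22; this pair is one of those counted.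

As for a further pair of this class, the estimate of the gap in the conductor-like model of acetonitrile is the gap in the gas phase, to within 1.3 kcal/mol in eight cases of ten; a barrier by itself moves by 1.1 kcal/mol in the median, at least twice as far as a gap (0.5 kcal/mol); how true the continuum model is lies outside these numbers.

With 0.9 kcal/mol, the move of this pair's gap lies within the allowance of 1.3 kcal/mol; the order of the two is too close to call in the gas phase and called in the conductor-like model of acetonitrile, with the 3-methoxyphenyl member the lower.

How often such an estimate holds was counted on some computed cases of the class; for further cases it may hold less often.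

Outside that comparison, on the same geometries, the more reliable ωB97M-V/def2-TZVP gives gas-phase barriers of 42.7 kcal/mol for the 3-methoxyphenyl member and 43.9 kcal/mol for the 3,5-difluorophenyl member.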